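`C[N:4]=[N+:2]=[N-:1].CC(=O)[N:6]=[C:7]=[S:9]`

Notes for later: one saddle point, several numbers, each of them "the barrier".

A methyl group sits on N4 of the azide, whose chain runs N4, N2, N1, with a formal plus on N2 and a formal minus on N1. The other molecule carries an acetyl group on N6, and C7 holds two double bonds, one to N6 and one to S9. The step as drawn: `C[N:4]=[N+:2]=[N-:1].CC(=O)[N:6]=[C:7]=[S:9]>>CC(=O)/[N:6]=[c:7]1/[n:4](C)[n:2][n:1][s:9]1`. Two bonds form, N4-C7 and N1-S9. The product carries a five-membered ring. N6 stays outside it, still holding the acetyl group and joined to C7 by a double bond.

The step drawn here, read from left to right, is a 1,3-dipolar cycloaddition of an organic azide to an isothiocyanate. This way round at the carbon-sulfur double bond is one of several ways in which these two partners could add: at either double bond of the isothiocyanate group, and either way round at each; calculation alone does not settle which way such partners take in an experiment.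

What I want pinned down: how high is the barrier of this step, counted from where, and with which method for the energy? And where does the path end?

Convention first: here the level is ωB97M-V/def2-TZVP//B3LYP-D3(BJ)/def2-SVP in the gas phase, energies are told in electronic energy and a barrier is measured from the separated molecules, save where something else is named. For this saddle point the calculation gives a barrier that comes to 18.6 kcal/mol in electronic energy above the separated molecules at ωB97M-V/def2-TZVP//B3LYP-D3(BJ)/def2-SVP in the gas phase.

Now the starting point of the count. The same saddle point also carries a barrier that comes to 24.1 kcal/mol in electronic energy above the complex of the two partners at ωB97M-V/def2-TZVP//B3LYP-D3(BJ)/def2-SVP in the gas phase.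

How far apart do the two zeros lie with the method that produced the geometries? Counted from the complex of the two partners the barrier in electronic energy at B3LYP-D3(BJ)/def2-SVP in the gas phase is 7.3 kcal/mol higher than counted from the separated molecules. Keep basis-set superposition in mind: with a double-zeta basis, partners that sit close use each other's basis functions, so the complex and the saddle point both come out a few kcal/mol too low relative to the separated molecules.

Next variable: the method for the energy. Level after level on the same structures (the saddle point and the minima on both sides, from B3LYP-D3(BJ)/def2-SVP), the barrier in electronic energy above the separated molecules in the gas phase reads 14.4 kcal/mol at B3LYP-D3(BJ)/def2-SVP, 21.9 kcal/mol at B3LYP/6-31G(d), 19.6 kcal/mol at ωB97X-D/6-311+G(d,p) and 18.6 kcal/mol at ωB97M-V/def2-TZVP.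

Each shift is best noted against the method of the geometries. For the first comparison, going from B3LYP-D3(BJ)/def2-SVP to B3LYP/6-31G(d)//B3LYP-D3(BJ)/def2-SVP, in electronic energy in the gas phase, raises the barrier, counted from the separated molecules, by 7.5 kcal/mol. For the second, going from B3LYP-D3(BJ)/def2-SVP to ωB97X-D/6-311+G(d,p)//B3LYP-D3(BJ)/def2-SVP, in electronic energy in the gas phase, raises the barrier, counted from the separated molecules, by 5.2 kcal/mol.

Last question: where does the step lead?

The step ends with a reaction energy that comes to -16.4 kcal/mol in electronic energy between the minima at the two ends of the path at ωB97M-V/def2-TZVP//B3LYP-D3(BJ)/def2-SVP in the gas phase. It also carries a reaction energy that comes to -8.9 kcal/mol in electronic energy between the minima at the two ends of the path at B3LYP-D3(BJ)/def2-SVP in the gas phase.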